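Question: for the shift of the ethynyl group from nitrogen to oxygen in `C#C[N+]([O-])=C(C)C`, giving `C#CON=C(C)C`, what did a forecast from the structures alone say about the saddle point and the barrier, and what does the calculation give?

The forecaster could see the two drawn structures, the list of bonds that change, and the method that was to be used. It could see no energy, no length and no bond order. The labelled reaction is `C#[C:8][N+:7]([O-:4])=[C:1](C)C>>C#[C:8][O:4][N:7]=[C:1](C)C`. In the reactant, C8 of the ethynyl group is bonded to N7, which bears a formal positive charge, and O4 bears a formal negative charge. In the product, C8 is bonded to O4, and both formal charges are gone. Between the two pictures O4-C8 forms and N7-C8 breaks. O4, N7 and C8 are the reacting atoms, so the transition state holds a ring of three atoms.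

The forecaster pictured C8 bridging N7 and O4 at the saddle point. It reasoned that an alkynyl carbon should migrate with some ease, because its two pi systems could interact with both neighbours at once. The forecaster argued that the barrier would still be costly, because the bond to nitrogen should be largely broken while the bond to oxygen would be only partly made. It expected both bonds of C8 to be stretched well beyond ordinary single bonds, and it guessed the forming bond to be the longer of the two. The forecaster thought that the product should be the more stable side, since a neutral framework would replace a charge-separated one. It reasoned that this should pull the transition state toward the reactant, but it held that the symmetric bridging would keep it central.

Now the calculation, geometry before energy. The ring of three atoms shows 1.47 Å for O4-C8 and 1.51 Å for N7-C8 at the transition state. For what comes next, the charges are IAO charges and the bond orders are of Wiberg's kind, in the IAO basis, at B3LYP-D3(BJ)/def2-SVP on the data set's geometries. The calculation gives a bond order of 0.73 for O4-C8 at the transition state and a bond order of 0.69 for N7-C8. On how far each has come: O4-C8 has made 62% of its change in bond order, and N7-C8 has made 33% of its change in bond order. The guess that the bond to nitrogen would be largely broken while the bond to oxygen was only partly made does not hold: forming is ahead of breaking. For the pair, the two forming and breaking bonds have made 48% of their change in bond order on average. The calculation also gives a bond order of 1.70 for C1-N7. The charges at the three ring atoms come out as O4 with a charge of -0.31 e, N7 with a charge of 0.09 e and C8 with a charge of 0.16 e.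

For the energies a convention is needed: energies are given in electronic energy at B3LYP-D3/TZVP in the gas phase, unless something else is named, and a barrier is counted from the reactant as the data set optimised it on its own. The energies are the RGD1 data set's own, at B3LYP-D3/TZVP; the set assigned the saddle point to this reaction with a trained classifier and reports no path followed from it at a DFT level; bond orders and charges are ours, at B3LYP-D3(BJ)/def2-SVP on the data set's geometries. The calculation gives a barrier of 49.9 kcal/mol in electronic energy at B3LYP-D3/TZVP in the gas phase (above the reactant as the data set optimised it on its own). Between the two sides it gives a reaction energy of -8.5 kcal/mol in electronic energy at B3LYP-D3/TZVP in the gas phase (between the molecules of the two sides, each as the data set optimised it on its own). For the way back it gives a reverse barrier of 58.4 kcal/mol in electronic energy at B3LYP-D3/TZVP in the gas phase (above the product as the data set optimised it on its own).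

The verdicts, item by item. On the position of the saddle point: the blind forecast that the transition state would be central holds: the transition state is central. On the forming bond: the blind forecast of 1.90 Å for O4-C8 at the transition state came out 0.43 Å too long. On the breaking bond: the forecast of 1.80 Å for N7-C8 came out 0.29 Å too long. On the height: the blind forecast of 38.0 kcal/mol for the barrier in electronic energy at B3LYP-D3/TZVP in the gas phase (above the reactant as the data set optimised it on its own) came out 11.9 kcal/mol too low.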